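`COc1ccc(-[c:3]2[n:9][s:5][c:8](=O)[o:7]2)o1`

Start with the ring and with what hangs on it. You have five ring atoms here: C3, N9, S5, C8 and O7. C3 carries a furan ring, and that furan bears a methoxy group. C8 carries a carbonyl oxygen and stands between S5 and O7. Here is the step as drawn: `COc1ccc(-[c:3]2[n:9][s:5][c:8](=O)[o:7]2)o1>>COc1ccc([C:3]#[N+:9][S-:5])o1.O=[C:8]=[O:7]`. As drawn, from left to right, this step is a loss of carbon dioxide from a 1,3,4-oxathiazol-2-one to a nitrile sulfide.

Now read the right-hand side. C3-N9 is drawn as a triple bond, N9 carries a positive charge and S5 a negative one. C8-O7 is drawn as a double bond in carbon dioxide. To get there, two ring bonds must break: C3-O7 and S5-C8.

What should you expect from these structures alone? The forecaster reasoned that S5-C8 was long and weak, with poor overlap between sulfur and the carbonyl carbon. It judged that the oxygen lone pair at C3-O7 would be shared into C3-N9. S5-C8 should therefore stretch before C3-O7, and C3-O7 should then follow once sulfur began to gain its negative charge. The forecaster reasoned that no stable intermediate would lie between a ring with one bond broken and the two products, so the path should run in one stage. The forecaster assumed that the products would be only modestly favoured. It argued that the ring would have to open before carbon dioxide could become linear, so the transition state should lie near the middle of the path. The forecaster concluded that this step would need heating, and it inferred a barrier height from that.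

Now to the calculation. For everything that comes, barriers are counted from the minimum at the reactant end of the path; unless something else is named they are given in electronic energy, in the gas phase, at B3LYP-D3(BJ)/def2-SVP. By bond order is meant the Wiberg bond order in the IAO basis.

Put your finger on C3-O7 and S5-C8 in the ring. At 2% of the stretch of the path in which the bonds change the electronic energy at B3LYP-D3(BJ)/def2-SVP in the gas phase is 10.1 kcal/mol above the minimum at the reactant end of the path, with C3-O7 at 1.45 Å (bond order 0.95), S5-C8 at 1.83 Å (0.98).

Where does the transition state lie? The transition state comes at 44% of the stretch of the path in which the bonds change. The blind forecast that the transition state would be central holds: the two breaking bonds have made 58% of their change in bond order at the transition state, on average: by that measure (under 40% early, over 60% late) it is central; where it lies on the way, in per cent of the stretch, is another measure.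

Do C3-O7 and S5-C8 change together, or one after the other? The blind forecast that S5-C8 would change before C3-O7 along the path does not hold: along the path S5-C8 lags behind C3-O7. C3-O7 reaches half of its change at 29% of the stretch of the path in which the bonds change, and S5-C8 reaches half of its change at 50% of that stretch.

How high is the climb? The calculation gives a 38.7 kcal/mol barrier in electronic energy above the minimum at the reactant end of the path at ωB97M-V/def2-TZVP//B3LYP-D3(BJ)/def2-SVP in the gas phase. Beside it stands a 32.3 kcal/mol barrier in electronic energy above the minimum at the reactant end of the path at B3LYP-D3(BJ)/def2-SVP in the gas phase. The blind forecast of 32.0 kcal/mol for the barrier in electronic energy above the minimum at the reactant end of the path at B3LYP-D3(BJ)/def2-SVP in the gas phase was 0.3 kcal/mol too low, which counts as a hit.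

And the shape of the path? The blind forecast that the path would run in one stage holds: the path runs in one stage.

Now look at C3-O7 and S5-C8 once more. At 98% of the stretch of the path in which the bonds change the electronic energy at B3LYP-D3(BJ)/def2-SVP in the gas phase is 17.3 kcal/mol above the minimum at the reactant end of the path, with C3-O7 at 2.54 Å (bond order 0.01), S5-C8 at 2.67 Å (0.11). The point at 98% of that stretch is not the path's end: its energy stands 9.5 kcal/mol above the minimum at the product end of the path. Last comes a reaction energy of 7.8 kcal/mol in electronic energy between the minima at the two ends of the path at B3LYP-D3(BJ)/def2-SVP in the gas phase. The guess that the products would be modestly favoured does not hold in electronic energy at this level: they lie above the reactant. This step's reaction energy is better taken from ωB97M-V/def2-TZVP, which on the same geometries gives +17.2 kcal/mol.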